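In `CS(=O)(=O)[N:3]=[N+:6]=[N-:9].C1CC[C:7](=[CH2:2])C1>>CS(=O)(=O)[N:3]1[N:6]=[N:9][C:7]2(CCCC2)[CH2:2]1` two bonds have to be made, N3-C2 and N9-C7. N3-N6 drops to a single bond, and C2-C7 drops to a single bond. N6-N9 is drawn double on both sides of the arrow. N3 is the azide nitrogen that carries the methylsulfonyl group, N9 is the terminal nitrogen, and N6 stands between them. C2 is the methylene end of the alkene, and C7 is the alkene carbon that belongs to the carbocycle of five atoms. So the terminal nitrogen goes to the ring carbon, and the nitrogen with the sulfonyl group goes to the methylene end. In the product, C7 belongs both to its original carbocycle and to the new ring, which holds all three nitrogens.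

As drawn, from left to right, this step is a 1,3-dipolar cycloaddition of an azide to an alkene.

At the saddle point the reacting atoms N3, N6, N9, C7 and C2 form a ring. The saddle point and the minima on both sides were optimised at B3LYP-D3(BJ)/def2-SVP, and each further level here is a single point on those geometries. How high is the barrier at the geometry's own level? What reaction energy belongs to the step? And how far do these numbers differ from level to level?

Here the level is B3LYP-D3(BJ)/def2-SVP in the gas phase, energies are told in electronic energy and a barrier is measured from the separated molecules, save where something else is named. For the addition of the azide to the alkene, the calculation finds a 13.6 kcal/mol barrier at B3LYP-D3(BJ)/def2-SVP in the gas phase, in electronic energy, above the separated molecules. The step as a whole carries a reaction energy of -29.4 kcal/mol at B3LYP-D3(BJ)/def2-SVP in the gas phase, in electronic energy, between the separate, relaxed molecules of the two sides.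

What does PBE0-D3(BJ)/def2-TZVP make of this saddle point? Its single point yields a 17.6 kcal/mol barrier at PBE0-D3(BJ)/def2-TZVP//B3LYP-D3(BJ)/def2-SVP in the gas phase, in electronic energy, above the separated molecules. For the two sides of the arrow there is a reaction energy of -31.4 kcal/mol at PBE0-D3(BJ)/def2-TZVP//B3LYP-D3(BJ)/def2-SVP in the gas phase, in electronic energy, between the separate, relaxed molecules of the two sides. Set against B3LYP-D3(BJ)/def2-SVP, PBE0-D3(BJ)/def2-TZVP//B3LYP-D3(BJ)/def2-SVP raises the barrier, counted from the separated molecules, by 4.0 kcal/mol; both barriers are in electronic energy in the gas phase.

The remaining level is ωB97M-V/def2-TZVP. Its single point yields a 20.3 kcal/mol barrier at ωB97M-V/def2-TZVP//B3LYP-D3(BJ)/def2-SVP in the gas phase, in electronic energy, above the separated molecules. For the two sides of the arrow the computed value is a reaction energy of -32.3 kcal/mol at ωB97M-V/def2-TZVP//B3LYP-D3(BJ)/def2-SVP in the gas phase, in electronic energy, between the separate, relaxed molecules of the two sides. Set against B3LYP-D3(BJ)/def2-SVP, ωB97M-V/def2-TZVP//B3LYP-D3(BJ)/def2-SVP raises the barrier, counted from the separated molecules, by 6.7 kcal/mol; both barriers are in electronic energy in the gas phase.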